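`C[O:8][C:6](C)(C)[NH:2][N:9]=O`

I start with the bonds. O8-N9 forms. N2-N9 breaks. C6-O8 breaks. C6-N2 is drawn single in the reactant and rises to a double bond in the imine.

The reactant is `C[O:8][C:6](C)(C)[NH:2][N:9]=O`. I read it atom by atom. C6 carries two methyl groups, the methoxy oxygen O8 and the nitrogen N2. N2 carries one hydrogen and the nitroso nitrogen N9. The products are `C[C:6](C)=[NH:2]` and `C[O:8][N:9]=O`. The methoxy group leaves carbon and ends up on the nitroso nitrogen. The hydrogen stays on N2 throughout.

Now I trace the reacting atoms. C6 is joined to N2, N2 to N9, and C6 to O8. O8 has to reach N9. That closes a ring of four atoms: C6, N2, N9 and O8. Two edges of this ring are lost, one edge is new, and the fourth edge turns into the double bond of the imine.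

What is open? How high is the barrier? Where on the path does the transition state lie? Do the two breaking bonds and the new bond change together, or one after the other? I cannot read these off the drawing, and I settle them by walking the path from the reactant end to the product end.

I fix the conventions before any number. For what follows, bond orders are Wiberg bond orders in the IAO basis. Also, energies are given in electronic energy at B3LYP-D3(BJ)/def2-SVP in the gas phase, unless something else is named, and a barrier is counted from the minimum at the reactant end of the path.

I stop once on the way up and look at the four-membered ring. I want the distance from the oxygen to the nitroso nitrogen, and the state of the two bonds that must go. The calculation gives that at 24% of the stretch of the path in which the bonds change the electronic energy at B3LYP-D3(BJ)/def2-SVP in the gas phase is 35.9 kcal/mol above the minimum at the reactant end of the path, with O8-N9 at 2.18 Å (bond order 0.16), N2-N9 at 1.72 Å (0.77), C6-O8 at 1.63 Å (0.75).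

Next I ask where the top is. The calculation finds that the transition state comes at 46% of the stretch of the path in which the bonds change. By its own criterion, judged by how far the bond changes have come, the transition state is central.

How high is that top? The calculation gives a barrier of 48.0 kcal/mol in electronic energy above the minimum at the reactant end of the path at B3LYP-D3(BJ)/def2-SVP in the gas phase. On the same geometries it gives a barrier of 55.8 kcal/mol in electronic energy above the minimum at the reactant end of the path at ωB97M-V/def2-TZVP//B3LYP-D3(BJ)/def2-SVP in the gas phase.

Now the sequence. I take the new bond against each breaking bond in turn. The calculation shows that along the path O8-N9 lags behind N2-N9. Likewise, along the path O8-N9 lags behind C6-O8.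

I put positions on that sequence. For the breaking bond between the nitrogens, N2-N9 reaches half of its change at 34% of the stretch of the path in which the bonds change. For the new bond, O8-N9 reaches half of its change at 65% of that stretch.

Is there a resting place anywhere between the ends? According to the calculation, the path has a single stage.

Then I go to the product end and look at the same three contacts once more. There the two fragments are the imine and the methyl nitrite, and the calculation finds that at 99% of the stretch of the path in which the bonds change the electronic energy at B3LYP-D3(BJ)/def2-SVP in the gas phase is 26.9 kcal/mol above the minimum at the reactant end of the path, with O8-N9 at 1.47 Å (bond order 0.97), N2-N9 at 2.51 Å (0.04), C6-O8 at 2.75 Å (0.00).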